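The methoxy member: `C=C/[CH:6]=[N+:9](/C)[CH2-:3].CO[CH:7]=[CH2:8]>>C=C[C@@H:6]1[N:9](C)[CH2:3][C@@H:7](OC)[CH2:8]1`. The methylseleno member: `C=C/[CH:6]=[N+:9](/C)[CH2-:3].C[Se][CH:7]=[CH2:8]>>C=C[C@@H:6]1[N:9](C)[CH2:3][C@@H:7]([Se]C)[CH2:8]1`.

One class holds both reactions shown: taken from left to right as drawn, either one is a 1,3-dipolar cycloaddition of an azomethine ylide to an alkene.

One group is changed between the two reactions: the methoxy member carries a methoxy group on C7, and the methylseleno member carries a methylseleno group there, with selenium in the place of oxygen as the atom bound to C7. On the left-hand side of each reaction stand two separate molecules. One is the same in both members, an azomethine ylide with the atom chain C6, N9, C3: C6 carries a vinyl group and is double-bonded to N9, N9 bears a methyl group and a formal positive charge, and C3 is a methylene end with a formal negative charge. The other is an alkene with a C7-C8 double bond, in which C8 is a terminal methylene and C7 bears the changed group. On the right-hand side stands one molecule, a five-membered ring of N9, C3, C7, C8 and C6, with no formal charges. Two bonds are new there: C6-C8 forms and C3-C7 forms. Two double bonds are gone: C6-N9 drops to a single bond and C7-C8 drops to a single bond. In both members the changed group sits directly on C7, an atom whose bonds change: on the left on a carbon of the double bond, on the right on a ring carbon between C3 and C8.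

Which member has the lower, that is the more negative, reaction energy is said only for differences above 1.0 kcal/mol; one definition serves both members: right-hand side less left-hand side, taken between the separate, relaxed molecules of the two sides; the four reaction energies are electronic energies, computed for the gas phase; reactants and products keep the structures optimised at B3LYP-D3(BJ)/def2-SVP, at whichever level their energy is computed.

The methoxy member's reaction energy at M06-2X/def2-TZVP amounts to -59.5 kcal/mol, the methylseleno member's to -62.5 kcal/mol; the difference comes to 3.0 kcal/mol, and the lower value belongs to the methylseleno member.

For the reaction energy at ωB97M-V/def2-TZVP the calculation returns -65.0 kcal/mol for the methoxy member and -68.2 kcal/mol for the methylseleno member: a difference of 3.2 kcal/mol, and the methylseleno member lies lower.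

The difference, the methylseleno member's reaction energy less the methoxy member's, is itself a reaction energy: that of a formal exchange, the methylseleno member's reaction run forwards and the methoxy member's run backwards.

Putting ωB97M-V/def2-TZVP in place of M06-2X/def2-TZVP shifts the methoxy member's reaction energy by -5.5 kcal/mol and the methylseleno member's by -5.7 kcal/mol; the difference reads -3.0 kcal/mol at M06-2X/def2-TZVP and -3.2 kcal/mol at ωB97M-V/def2-TZVP and so changes by 0.2 kcal/mol.

From 354 reactions of this class 381 pairs were formed and counted: this change of level shifts a reaction energy by 4.5 kcal/mol and the difference within a pair by 0.3 kcal/mol, median sizes; in eight pairs out of ten the difference changes by at most 0.7 kcal/mol; 293 pairs can be ranked at M06-2X/def2-TZVP, and at ωB97M-V/def2-TZVP the ranking is unchanged in 272, reversed in none and lost, as too close, in 21; that count includes this pair.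

If a further pair from the class is to be judged, estimate the difference at ωB97M-V/def2-TZVP by the one at M06-2X/def2-TZVP; eight times out of ten the two lie within 0.7 kcal/mol; of the 293 ranked pairs the ranking survives in 272; one reaction energy alone shifts by 4.5 kcal/mol in the median, at least double the 0.3 kcal/mol of a difference; the 0.7 kcal/mol reflects how the differences scatter, not how accurate either level is.

In this pair the difference changes by 0.2 kcal/mol, within the rule's 0.7 kcal/mol; and the methylseleno member keeps the lower reaction energy from M06-2X/def2-TZVP to ωB97M-V/def2-TZVP.

How often such an estimate holds was counted on some computed cases of the class; for further cases it may hold less often.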